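Trust nothing but the drawing: `CO[C:5](=O)[C@:8]1(C)[CH:4]=[CH:2][C:9](C=O)=[CH:1]1>>CO[C:5](=O)[C@@H:1]1[C:8](C)=[CH:4][CH:2]=[C:9]1C=O`. The ring holds five carbons. C8 carries a methyl group and the ester carbon C5, and it has no hydrogen. Its ring neighbours are C4 and C1, and each of these bears one hydrogen. C1 is doubly bonded to C9, which carries the aldehyde group, and C2 is doubly bonded to C4. On the right of the arrow, C5 stands on C1, which keeps its hydrogen, and C8 keeps its methyl group. So C5-C8 breaks and C5-C1 forms, while C8-C4 and C9-C2 rise to double bonds, and C1-C9 and C2-C4 drop to single bonds.

The step drawn here, read from left to right, is a [1,5]-sigmatropic shift of an acyl group around a cyclopentadiene ring.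

What should a reader make of this before any energy is known? The forecaster pictured C5 bridged above the C8-C1 edge of the ring. In the forecaster's view, one transition state should be enough for the whole shift. The forecaster reasoned that the carbonyl of the ester would interact with the ring in the bridged geometry and keep the barrier down. It expected C5-C8 to stretch and weaken before much of C5-C1 had formed. It judged that the symmetric look of the bridged geometry should place the transition state in the centre of the path.

Figures now, and their terms with them. Unless something else is named, barriers are counted from the minimum at the reactant end of the path and given in electronic energy, in the gas phase, at B3LYP-D3(BJ)/def2-SVP. Also, by bond order is meant the Wiberg bond order in the IAO basis, by charge the IAO charge.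

What do C5-C1 and C5-C8 look like on the way up to the saddle? The point at 51% of the stretch of the path in which the bonds change has an electronic energy at B3LYP-D3(BJ)/def2-SVP in the gas phase of 23.0 kcal/mol above the minimum at the reactant end of the path, with 1.96 Å for C5-C1 (bond order 0.31), 1.83 Å for C5-C8 (0.54). Where, then, is the transition state? The transition state comes at 57% of the stretch of the path in which the bonds change. The blind forecast that the transition state would be central holds: judged by how far the bond changes have come at the transition state, 48% on average (under 40% early, over 60% late), the transition state is central; the per cent of the stretch says where it lies on the way, which is another measure.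

How high does it stand? The calculation finds a barrier of 26.2 kcal/mol above the minimum at the reactant end of the path, in electronic energy at ωB97M-V/def2-TZVP//B3LYP-D3(BJ)/def2-SVP in the gas phase. The path's own figure is a barrier of 24.0 kcal/mol above the minimum at the reactant end of the path, in electronic energy at B3LYP-D3(BJ)/def2-SVP in the gas phase. The blind forecast of 24.0 kcal/mol for the barrier in electronic energy above the minimum at the reactant end of the path at B3LYP-D3(BJ)/def2-SVP in the gas phase turned out exactly right, which counts as a hit.

Do C5-C8 and C5-C1 change together? C5-C8 has made half of its change by 56% of the stretch of the path in which the bonds change, and C5-C1 has made half of its change by 60% of that stretch. The blind forecast that C5-C8 would change before C5-C1 along the path stays open: the calculation does not settle it. The forecast that the path would run in one stage holds: the path runs in one stage.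

Beyond the saddle, what is left of C5-C8, and how firm is C5-C1? The point at 75% of the stretch of the path in which the bonds change has an electronic energy at B3LYP-D3(BJ)/def2-SVP in the gas phase of 15.1 kcal/mol above the minimum at the reactant end of the path, with 1.71 Å for C5-C1 (bond order 0.73), 2.06 Å for C5-C8 (0.17). The point at 75% of that stretch is not the path's end: its energy stands 24.7 kcal/mol above the minimum at the product end of the path. The calculation gives a -9.6 kcal/mol reaction energy between the minima at the two ends of the path, in electronic energy at B3LYP-D3(BJ)/def2-SVP in the gas phase.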